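`O=[C:5]1[C@@H:1]2[C:3](C(F)(F)F)=[CH:8][C@H:11]([O:4]1)[C:6](C(F)(F)F)=[CH:10]2`

Notes for later. Two bonds have to break, C1-C5 and C11-O4, and no new bond forms between atoms that were apart. The step as drawn: `O=[C:5]1[C@@H:1]2[C:3](C(F)(F)F)=[CH:8][C@H:11]([O:4]1)[C:6](C(F)(F)F)=[CH:10]2>>O=[C:5]=[O:4].FC(F)(F)[c:3]1[cH:1][cH:10][c:6](C(F)(F)F)[cH:11][cH:8]1`. As drawn, from left to right, this step is a retro-Diels-Alder loss of carbon dioxide from the bicyclic adduct of a 2-pyrone and an alkyne.

Reading the reactant: C1 and C11 are the two bridgeheads, each with one hydrogen, and three bridges of two atoms each run between them. One bridge is C5 and O4, where C5 carries the carbonyl oxygen and is bonded to C1, while O4 is bonded to C11. The second bridge is C3 and C8, with C3 next to C1 and bearing a trifluoromethyl group. The third is C6 and C10, with C6 next to C11 and bearing the other trifluoromethyl group. C8 and C10 each carry one hydrogen. Each pair of bridges closes a six-membered ring with C1 and C11. Cut C1-C5 and C11-O4 and the bridge of C5 and O4 goes off as `O=[C:5]=[O:4]`, where O4-C5 rises to a double bond. The six carbons C1, C3, C8, C11, C6 and C10 stay as one ring, `FC(F)(F)[c:3]1[cH:1][cH:10][c:6](C(F)(F)F)[cH:11][cH:8]1`, with the two trifluoromethyl groups on C3 and C6, three ring bonds apart.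

The energy convention for everything below: what follows is electronic energy at B3LYP-D3(BJ)/def2-SVP in the gas phase wherever nothing else is named, with each barrier counted from the minimum at the reactant end of the path. And for the bonds, bond orders are Wiberg bond orders in the IAO basis and charges are IAO charges. Along the path the bonds change in one stage.

Look at C1-C5 and C11-O4 themselves: 2% into the stretch of the path in which the bonds change, the electronic energy at B3LYP-D3(BJ)/def2-SVP in the gas phase stands at 4.4 kcal/mol above the minimum at the reactant end of the path; C1-C5 is 1.58 Å long (bond order 0.86), C11-O4 is 1.57 Å long (0.83).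

Now the saddle point. Where does the transition state lie? The transition state lies at 36% of the stretch of the path in which the bonds change.

How high is the barrier there? In the calculation the climb comes out as a barrier of 16.1 kcal/mol in electronic energy above the minimum at the reactant end of the path at B3LYP-D3(BJ)/def2-SVP in the gas phase. Next to it stands a barrier of 21.0 kcal/mol in electronic energy above the minimum at the reactant end of the path at ωB97M-V/def2-TZVP//B3LYP-D3(BJ)/def2-SVP in the gas phase.

How far have the two breaking bonds come at the transition state? The two breaking bonds have made 41% of their change in bond order at the transition state, on average: by that measure (under 40% early, over 60% late) it is central; where it lies on the way, in per cent of the stretch, is another measure.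

C1-C5 and C11-O4 once more, at the transition state: 36% into the stretch of the path in which the bonds change, the electronic energy at B3LYP-D3(BJ)/def2-SVP in the gas phase stands at 16.1 kcal/mol above the minimum at the reactant end of the path; C1-C5 is 1.79 Å long (bond order 0.60), C11-O4 is 1.90 Å long (0.47).

At 36% of that stretch the path is not yet at its end: the energy there lies 69.2 kcal/mol above the minimum at the product end of the path. The step as a whole has a reaction energy in electronic energy between the minima at the two ends of the path at B3LYP-D3(BJ)/def2-SVP in the gas phase that comes to -53.1 kcal/mol.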